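Look at the ring of `C[c:10]1[n:1][cH:2][cH:6][n:4][n:7]1`: C10 carries a methyl group and stands between N1 and N7, while C6 carries a hydrogen and stands between C2 and N4. Now the partner, `CS[CH:9]=[CH2:11]`: the methylthio group sits on C9, and C11 is a methylene end. Here is the step as drawn: `C[c:10]1[n:1][cH:2][cH:6][n:4][n:7]1.CS[CH:9]=[CH2:11]>>CS[C@@H:9]1[C@:10]2(C)[N:1]=[CH:2][C@@H:6]([N:4]=[N:7]2)[CH2:11]1`. Which bonds must form? Two new bonds appear, C10-C9 and C6-C11. On the product side, N7-N4 and N1-C2 are double bonds and C9-C11 is a single bond. As drawn, from left to right, this step is a Diels-Alder reaction of an azine with an alkene.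

What would you expect from these structures? The forecaster reasoned that the nitrogen-rich ring would be electron-poor and the sulfur-bearing alkene electron-rich. The sulfur lone pair was expected to lower the barrier relative to a plain alkene. The methyl group on C10 should raise it slightly, and the methylthio group near that methyl should add to this. The forecaster argued that delocalization in this ring would cost less to lose than in an all-carbon ring. Trading two pi bonds for two sigma bonds should make adduct formation downhill, and the weak azo linkage in the bicyclic product should limit that gain.

So how high is the barrier? Unless something else is named, an energy here is an electronic energy at ωB97M-V/def2-TZVP on geometries from B3LYP-D3(BJ)/def2-SVP in the gas phase, and a barrier is counted from the separated molecules. The calculation gives a barrier of 23.7 kcal/mol in electronic energy above the separated molecules at ωB97M-V/def2-TZVP//B3LYP-D3(BJ)/def2-SVP in the gas phase. The blind forecast of 23.0 kcal/mol for the barrier in electronic energy above the separated molecules at ωB97M-V/def2-TZVP//B3LYP-D3(BJ)/def2-SVP in the gas phase was 0.7 kcal/mol too low, which counts as a hit.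

Is that the only number you could quote for this saddle point? Walk through the kinds of energy, one at a time. Next comes a barrier of 25.2 kcal/mol in electronic energy with zero-point energy above the separated molecules at ωB97M-V/def2-TZVP//B3LYP-D3(BJ)/def2-SVP in the gas phase. Seen from the geometry's own level, going from electronic energy to electronic energy with zero-point energy at B3LYP-D3(BJ)/def2-SVP in the gas phase raises the barrier, counted from the separated molecules, by 1.5 kcal/mol. Then you reach a barrier of 24.4 kcal/mol in enthalpy above the separated molecules at ωB97M-V/def2-TZVP//B3LYP-D3(BJ)/def2-SVP in the gas phase. The matching step at the geometry's own level is this: going from electronic energy to enthalpy at B3LYP-D3(BJ)/def2-SVP in the gas phase moves the barrier, counted from the separated molecules, by 0.7 kcal/mol, which counts as about the same.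

The next kind is free energy. Here the calculation arrives at a barrier of 38.7 kcal/mol in free energy (harmonic, 1 atm) above the separated molecules at ωB97M-V/def2-TZVP//B3LYP-D3(BJ)/def2-SVP in the gas phase. The treatment of low modes after Grimme places each vibration's entropy between that of a harmonic oscillator and that of a free rotor, the softer the vibration the closer to the rotor, while zero-point energy and enthalpy stay harmonic. With it you get a barrier of 39.0 kcal/mol in free energy (low modes after Grimme, 1 atm) above the separated molecules at ωB97M-V/def2-TZVP//B3LYP-D3(BJ)/def2-SVP in the gas phase. What about the standard state? You now have a barrier of 36.8 kcal/mol in free energy (harmonic, 1 M) above the separated molecules at ωB97M-V/def2-TZVP//B3LYP-D3(BJ)/def2-SVP in the gas phase, and beside it a barrier of 37.2 kcal/mol in free energy (low modes after Grimme, 1 M) above the separated molecules at ωB97M-V/def2-TZVP//B3LYP-D3(BJ)/def2-SVP in the gas phase.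

Now keep the geometries and change the level. The barrier in electronic energy above the separated molecules in the gas phase, always with the saddle point and the minima on both sides as optimised at B3LYP-D3(BJ)/def2-SVP, comes to 17.7 kcal/mol at B3LYP-D3(BJ)/def2-SVP, 17.8 kcal/mol at B3LYP-D3(BJ)/6-31G(d), 22.2 kcal/mol at B3LYP-D3(BJ)/def2-TZVP, 14.3 kcal/mol at PBE0-D3(BJ)/def2-SVP and 23.7 kcal/mol at ωB97M-V/def2-TZVP. What does each change do against the level of the geometries? Start with the first swap: going from B3LYP-D3(BJ)/def2-SVP to B3LYP-D3(BJ)/6-31G(d)//B3LYP-D3(BJ)/def2-SVP, in electronic energy in the gas phase, moves the barrier, counted from the separated molecules, by 0.0 kcal/mol, which counts as about the same. Next, going from B3LYP-D3(BJ)/def2-SVP to B3LYP-D3(BJ)/def2-TZVP//B3LYP-D3(BJ)/def2-SVP, in electronic energy in the gas phase, raises the barrier, counted from the separated molecules, by 4.5 kcal/mol. Finally, going from B3LYP-D3(BJ)/def2-SVP to PBE0-D3(BJ)/def2-SVP//B3LYP-D3(BJ)/def2-SVP, in electronic energy in the gas phase, lowers the barrier, counted from the separated molecules, by 3.5 kcal/mol.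

Where does the step lead? The step ends with a -4.6 kcal/mol reaction energy in electronic energy between the minima at the two ends of the path at B3LYP-D3(BJ)/def2-SVP in the gas phase. A second figure is a -10.6 kcal/mol reaction energy in electronic energy between the minima at the two ends of the path at ωB97M-V/def2-TZVP//B3LYP-D3(BJ)/def2-SVP in the gas phase. The third is a -15.5 kcal/mol reaction energy in electronic energy between the separate, relaxed molecules of the two sides at ωB97M-V/def2-TZVP//B3LYP-D3(BJ)/def2-SVP in the gas phase. The blind forecast of -12.0 kcal/mol for the reaction energy in electronic energy between the separate, relaxed molecules of the two sides at ωB97M-V/def2-TZVP//B3LYP-D3(BJ)/def2-SVP in the gas phase was 3.5 kcal/mol too high.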